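One bond has to be made and one broken in `CCC[C:3](=[O:4])/[CH:1]=[C:7](/C)[O:9][SiH:6](C)C>>CCC/[C:3]([O:4][SiH:6](C)C)=[CH:1]/[C:7](C)=[O:9]`: O4-Si6 forms and O9-Si6 breaks. As drawn, from left to right, this step is a 1,5-shift of a silyl group between the two oxygens of a silyl enol ether of a 1,3-dicarbonyl compound. The reactant is a ketone at C3, which carries a propyl group, the carbonyl oxygen O4 and the vinylic carbon C1. C1 bears one hydrogen and is doubly bonded to C7, and C7 carries a methyl group and O9. O9 is the oxygen of the silyl enol ether, and its silicon, Si6, holds one hydrogen and two methyl groups. Across C1-C7 as drawn, O9 stands cis to C3. Si6 passes from O9 to O4. C1-C7 drops to a single bond and C3-C1 rises to a double bond; O4-C3 drops to a single bond and C7-O9 rises to a double bond. The product is a methyl ketone at C7, with O9 as its carbonyl oxygen, and a silyl enol ether at C3, where the propyl group sits. Across C3-C1 as drawn, O4 stands cis to C7. A solvent model enters by single points alone, on the geometries optimised in the gas phase; all barriers rest on electronic energies from B3LYP-D3(BJ)/def2-SVP; every barrier is taken from the reactant at its lowest located minimum. The barrier of this step is 6.2 kcal/mol in a conductor-like polarizable continuum model of acetonitrile, 6.0 kcal/mol in the SMD (solvation model based on density) continuum model of acetonitrile, and the shift is -0.2 kcal/mol. Looking at all 171 counted steps of this class, the median of the shifts is -0.2 kcal/mol, and -0.3 kcal/mol to -0.2 kcal/mol is the span of eight in ten; this step, itself counted, lies at the upper edge of that span. Where a further step of this class comes in, its barrier in the conductor-like model of acetonitrile less 0.2 kcal/mol stands for the one in the SMD model of acetonitrile, plus or minus 0.1 kcal/mol (so far does the span reach from its median); the margin is on the shift alone, not on how true either model is. For the step at hand, 6.2 kcal/mol less 0.2 kcal/mol gives 6.0 kcal/mol, the very value computed in the SMD model of acetonitrile, to the tenth; the barrier in the conductor-like model of acetonitrile, left as it is, lies 0.2 kcal/mol from the value computed in the SMD model of acetonitrile.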